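`N#Cc1ccc([N:9]=[N+:5]=[N-:4])cc1.C[C:3]([N+](=O)[O-])=[CH2:8]`

If I keep the optimised structures of this azide addition and only change the level of theory, what happens to the barrier?

Let's begin with the ring of five atoms at the saddle point: N9, N5 and N4 of the azide, closed by C8 and C3 of the other partner. The whole step is `N#Cc1ccc([N:9]=[N+:5]=[N-:4])cc1.C[C:3]([N+](=O)[O-])=[CH2:8]>>C[C@@:3]1([N+](=O)[O-])[N:4]=[N:5][N:9](c2ccc(C#N)cc2)[CH2:8]1`. In the azide `N#Cc1ccc([N:9]=[N+:5]=[N-:4])cc1`, N9 is the nitrogen attached to the benzene ring, which carries a cyano group at the position opposite, and N4 is the end of the nitrogen chain. In `[CH2:8]=[C:3](C)[N+](=O)[O-]`, C8 is a methylene end, while C3 carries the methyl group and the nitro group. N9-C8 forms and N4-C3 forms, so the two molecules join into the five-membered ring of `C[C@:3]1([N+](=O)[O-])[CH2:8][N:9](c2ccc(C#N)cc2)[N:5]=[N:4]1`. On the way, N9-N5 drops to a single bond, and C8-C3 drops to a single bond.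

The saddle point and the minima on both sides were optimised at B3LYP-D3(BJ)/def2-SVP in the gas phase. Every other level here is a single point: the atoms stay where that optimisation left them, and the energy is worked out anew. That leaves some clear questions. How high is the barrier at the level of the geometry? What happens when only the basis set changes? What happens when only the functional changes, and when both change?

A word on convention: barriers are counted from the separated molecules; unless something else is named they are given in electronic energy, in the gas phase, at B3LYP-D3(BJ)/def2-SVP. The starting point is a 12.4 kcal/mol barrier in electronic energy above the separated molecules at B3LYP-D3(BJ)/def2-SVP in the gas phase. For the overall step, the calculation arrives at a reaction energy in electronic energy between the separate, relaxed molecules of the two sides at B3LYP-D3(BJ)/def2-SVP in the gas phase that comes to -27.0 kcal/mol.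

Now take the basis set. Single points on those geometries yield a 16.0 kcal/mol barrier in electronic energy above the separated molecules at B3LYP-D3(BJ)/def2-TZVP//B3LYP-D3(BJ)/def2-SVP in the gas phase. For the overall step, they give a reaction energy in electronic energy between the separate, relaxed molecules of the two sides at B3LYP-D3(BJ)/def2-TZVP//B3LYP-D3(BJ)/def2-SVP in the gas phase that comes to -20.4 kcal/mol. Measured against our starting point, in electronic energy in the gas phase, the change from B3LYP-D3(BJ)/def2-SVP to B3LYP-D3(BJ)/def2-TZVP//B3LYP-D3(BJ)/def2-SVP raises the barrier, counted from the separated molecules, by 3.6 kcal/mol.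

Next, go back to the original basis set and change the functional. The barrier here is a 12.1 kcal/mol barrier in electronic energy above the separated molecules at PBE0-D3(BJ)/def2-SVP//B3LYP-D3(BJ)/def2-SVP in the gas phase. Alongside it stands a reaction energy in electronic energy between the separate, relaxed molecules of the two sides at PBE0-D3(BJ)/def2-SVP//B3LYP-D3(BJ)/def2-SVP in the gas phase that comes to -34.7 kcal/mol. Against the starting point, in electronic energy in the gas phase, the change from B3LYP-D3(BJ)/def2-SVP to PBE0-D3(BJ)/def2-SVP//B3LYP-D3(BJ)/def2-SVP moves the barrier, counted from the separated molecules, by 0.3 kcal/mol, which counts as about the same.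

Finally, change both at once. The single points now yield a 15.2 kcal/mol barrier in electronic energy above the separated molecules at PBE0-D3(BJ)/def2-TZVP//B3LYP-D3(BJ)/def2-SVP in the gas phase. For the overall step, they give a reaction energy in electronic energy between the separate, relaxed molecules of the two sides at PBE0-D3(BJ)/def2-TZVP//B3LYP-D3(BJ)/def2-SVP in the gas phase that comes to -29.6 kcal/mol. Set against the starting point, in electronic energy in the gas phase, the change from B3LYP-D3(BJ)/def2-SVP to PBE0-D3(BJ)/def2-TZVP//B3LYP-D3(BJ)/def2-SVP raises the barrier, counted from the separated molecules, by 2.8 kcal/mol.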